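At the saddle point the reacting atoms form a ring of four atoms, and the bonds that change lie in it or on its edge. The starting structure is `[H]/N=C1[C-:2]=[C:4](C)[N+:3]\1=[N:6]\[H]`. In it N3 carries a formal positive charge and C2 a formal negative one; N3 is bonded to C4, C4 bears the methyl group and is doubly bonded to C2, and N6 hangs on N3 outside the cycle.

What has to happen to reach `[H]/N=C([C:2]#[C:4]C)/[N:3]=[N:6]\[H]`? N3-C4 breaks, and the cycle opens with it. C2-C4 rises to a triple bond, so the carbon chain ends as a methyl-capped alkyne. Both formal charges are gone in the open chain.

On which structures do the energies stand? The saddle point and the minima on both sides of it were optimised at B3LYP-D3(BJ)/def2-SVP in the gas phase; each further level is a single point on those structures. For what follows, unless something else is named, an energy here is an electronic energy at B3LYP-D3(BJ)/def2-SVP in the gas phase, and a barrier is counted from the minimum at the reactant end of the path.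

How far does the barrier move when the level changes? Take the same basis set to begin with: going from B3LYP-D3(BJ)/def2-SVP to B3LYP/def2-SVP//B3LYP-D3(BJ)/def2-SVP, in electronic energy in the gas phase, moves the barrier, counted from the minimum at the reactant end of the path, by 0.2 kcal/mol, which counts as about the same.

What does the next level do? In the calculation, going from B3LYP-D3(BJ)/def2-SVP to M06-2X/def2-TZVP//B3LYP-D3(BJ)/def2-SVP, in electronic energy in the gas phase, raises the barrier, counted from the minimum at the reactant end of the path, by 1.6 kcal/mol.

And the remaining one? Here going from B3LYP-D3(BJ)/def2-SVP to ωB97M-V/def2-TZVP//B3LYP-D3(BJ)/def2-SVP, in electronic energy in the gas phase, raises the barrier, counted from the minimum at the reactant end of the path, by 1.8 kcal/mol.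

How high, then, is the barrier to ring opening at each of them? In the same order of levels, keeping the structures of the saddle point and of the minima on both sides as B3LYP-D3(BJ)/def2-SVP gave them, the barrier in electronic energy above the minimum at the reactant end of the path in the gas phase is 9.6 kcal/mol at B3LYP-D3(BJ)/def2-SVP, 9.8 kcal/mol at B3LYP/def2-SVP, 11.2 kcal/mol at M06-2X/def2-TZVP and 11.4 kcal/mol at ωB97M-V/def2-TZVP.

Where does the open chain lie relative to the cyclic starting point? At the level of the geometries the calculation finds a reaction energy of -31.1 kcal/mol in electronic energy between the minima at the two ends of the path at B3LYP-D3(BJ)/def2-SVP in the gas phase. The second level yields a reaction energy of -31.9 kcal/mol in electronic energy between the minima at the two ends of the path at B3LYP/def2-SVP//B3LYP-D3(BJ)/def2-SVP in the gas phase. The third comes out with a reaction energy of -33.8 kcal/mol in electronic energy between the minima at the two ends of the path at M06-2X/def2-TZVP//B3LYP-D3(BJ)/def2-SVP in the gas phase. The fourth returns a reaction energy of -32.2 kcal/mol in electronic energy between the minima at the two ends of the path at ωB97M-V/def2-TZVP//B3LYP-D3(BJ)/def2-SVP in the gas phase.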